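Look at what sits on the reacting atoms in `CC(C)[C:6]1=[CH:7][CH2:3][N:8]=[N:4][C@H:5]1C>>CC(C)/[C:6]([CH:7]=[CH2:3])=[CH:5]/C.[N:8]#[N:4]`: a methyl group on C5, an isopropyl group on C6, one hydrogen on C7. C3 carries two hydrogens and is a methylene carbon. The ring of `CC(C)[C:6]1=[CH:7][CH2:3][N:8]=[N:4][C@H:5]1C` has six atoms, four carbons and two nitrogens, and you can walk round it from C3 to C7, C6, C5, N4, N8 and back to C3. Two double bonds stand in that ring as drawn: one joins C6 and C7, the other joins N4 and N8. C3 is bonded to N8 and to C7, and C5 is bonded to N4 and to C6, so each carbon that holds a nitrogen is also next to an end of the carbon double bond.

Which bonds have to go for the two nitrogens to leave? Two of them: C3-N8 breaks and C5-N4 breaks. What becomes of the nitrogens? N4-N8 rises to a triple bond, and the pair departs as `N#N`. And the four carbons? C3-C7 rises to a double bond, C6-C5 rises to a double bond, and C7-C6 drops to a single bond. You are left with the diene `[CH2:3]=[CH:7]/[C:6](=[CH:5]\C)C(C)C`, with the methyl group still on C5 and the isopropyl group still on C6. The carbon chain C3, C7, C6, C5 stays intact, and no new connection appears between atoms that were apart. C5 is a stereocentre in the reactant as drawn; in the diene it is a doubly bonded carbon carrying one hydrogen and the methyl group.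

How high is the saddle point of this step?

No structure was relaxed in a solvent: each number there rests on single points at the gas-phase geometries and is set against the gas phase; energies are electronic, at B3LYP-D3(BJ)/def2-SVP, the barrier counted from the minimum at the reactant end of the path; 0.5 kcal/mol or less counts as about the same.

For this step the calculation finds a barrier of 13.1 kcal/mol in the gas phase.

In the conductor-like model acetonitrile raises the barrier by 2.2 kcal/mol and toluene raises it by 1.2 kcal/mol.

In SMD acetonitrile raises the barrier by 2.9 kcal/mol and toluene raises it by 1.5 kcal/mol.

The two continuum models part most for acetonitrile: SMD gives a barrier 0.7 kcal/mol higher than the conductor-like model.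

By charge is meant the IAO charge.

The labelled atoms are the four chain carbons C3, C7, C6 and C5 and the two ring nitrogens N4 and N8, and at them C3-N8 and C5-N4 break, C3-C7 and C6-C5 rise to double bonds, C7-C6 drops to a single bond and N4-N8 rises to a triple bond.

The labelled atoms bear about as much charge, whatever its sign, at the transition state as at the reactant end of the path.

In every 100 steps computed alike whose labelled atoms bear about as much charge, signs aside, at the transition state, acetonitrile in the conductor-like model lowers the barrier in 51, raises it in 16 and leaves it about the same in 33: this step belongs to the 16 with the higher barrier; in SMD acetonitrile raises this step's barrier.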